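`C[N:8]([SiH3:2])[C:9](c1cc(F)cc(F)c1)=[O:6]>>C/[N:8]=[C:9](\c1cc(F)cc(F)c1)[O:6][SiH3:2]`

`C[N:8]([SiH3:2])[CH:9]=[O:6]>>C/[N:8]=[CH:9]/[O:6][SiH3:2]`

As drawn, from left to right, either reaction is a 1,3-shift of a silyl group from nitrogen to oxygen.

The single change between the two structures is the group on C9: the 3,5-difluorophenyl member carries a benzene ring there, joined through one ring carbon and bearing two fluorine atoms at the ring positions meta to C9, and the hydrogen member carries a hydrogen atom. Each reactant is a tertiary amide. N8 bears a methyl group, a silyl group through Si2, and the carbonyl carbon C9, and C9 is doubly bonded to O6. The reacting atoms are the same in both members. The Si2-N8 bond breaks and the Si2-O6 bond forms. N8-C9 rises to a double bond, and C9-O6 drops to a single bond. The varied group therefore stands directly on C9, the atom between N8 and O6. C9 makes no new bond to silicon, and its bond to the varied group is neither formed nor broken. The fluorine atoms of the 3,5-difluorophenyl member lie further off in the ring. In each product, N8 bears the methyl group and is doubly bonded to C9, while O6 bears the silyl group and is singly bonded to C9, which gives a silyl imidate.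

The energies in both media rest on the geometries optimised in the gas phase; either member's barrier starts from the reactant at its lowest located minimum; a gap is called only where it is larger than 1.0 kcal/mol; all barriers here are electronic energies from one level, B3LYP-D3(BJ)/def2-SVP.

In the gas phase the calculation gives 12.2 kcal/mol for the 3,5-difluorophenyl member and 16.5 kcal/mol for the hydrogen member; between the two lies a gap of 4.3 kcal/mol, the 3,5-difluorophenyl member being the lower.

In a conductor-like polarizable continuum model of acetonitrile one finds a barrier of 12.7 kcal/mol for the 3,5-difluorophenyl member and of 16.8 kcal/mol for the hydrogen member; the 3,5-difluorophenyl member's is the lower by 4.1 kcal/mol.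

Between the gas phase and the conductor-like model of acetonitrile the two barriers move by +0.5 kcal/mol (the 3,5-difluorophenyl member) and +0.3 kcal/mol (the hydrogen member): the gap (the hydrogen member's barrier less the 3,5-difluorophenyl member's) goes from +4.3 kcal/mol to +4.1 kcal/mol and so moves by 0.2 kcal/mol.

Over 244 counted pairs, made of 171 reactions of this class, barriers move by 0.8 kcal/mol in the median, gaps by 0.2 kcal/mol, each taken without its sign; in eight of ten pairs the gap moves by 0.5 kcal/mol at most; of the 162 pairs whose gap is called in the gas phase, the order in the conductor-like model of acetonitrile is the same in 152, the reverse in none and too close to call in 10; the count takes in this pair too.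

Turning to a further pair of the class, what the gap is in the gas phase serves as the estimate in the conductor-like model of acetonitrile, and eight of ten stay within 0.5 kcal/mol of that; the barriers themselves move at least twice as far: 0.8 kcal/mol in the median against 0.2 kcal/mol; none of these numbers says how accurate the continuum model is.

Here the gap moves by 0.2 kcal/mol, which is within the allowance of 0.5 kcal/mol; the 3,5-difluorophenyl member has the lower barrier in the gas phase and in the conductor-like model of acetonitrile alike: the order holds.

How often such an estimate holds was counted on some computed cases of the class; for further cases it may hold less often.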